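What sits at the reacting atoms? In `O=c1o[cH:3][cH:6][cH:9][cH:2]1`, a six-membered ring, C3 is bonded to the ring oxygen and C2 to the carbonyl carbon, and each bears one hydrogen. In `C[C:4](C)=[CH:5]Cl`, C4 bears two methyl groups, and C5 bears a chlorine and a hydrogen.

What is the reaction as drawn? It is `O=c1o[cH:3][cH:6][cH:9][cH:2]1.C[C:4](C)=[CH:5]Cl>>C[C:4]1(C)[C@@H:3]2OC(=O)[C@@H:2]([CH:9]=[CH:6]2)[C@H:5]1Cl`.

As drawn, from left to right, this step is a Diels-Alder reaction of a 2-pyrone with an alkene.

Which bonds change? C2-C5 forms, joining the chlorine-bearing carbon to the ring carbon beside the carbonyl group. C3-C4 forms, joining the dimethyl-substituted carbon to the ring carbon beside the ring oxygen. The double bond C5-C4 drops to a single bond. C2-C9 and C6-C3 each drop to a single bond, and C9-C6 rises to a double bond.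

What is new in the product? `C[C:4]1(C)[C@H:5](Cl)[C@@H:2]2[CH:9]=[CH:6][C@H:3]1OC2=O` holds a new six-membered carbon ring, with the ester group as a bridge between C2 and C3. C3 now bears the oxygen, a hydrogen and C4 with its two methyl groups; C2 bears the carbonyl carbon, a hydrogen and C5 with its chlorine.

Measured from the separated molecules, the two barriers share one level, B3LYP-D3(BJ)/def2-SVP in the gas phase, which also gave geometries and harmonic frequencies; in this class two molecules meet at the saddle point. To the electronic barrier is added the change in zero-point energy, the energy that a molecule's vibrations keep even at absolute zero. This step's barrier: 19.9 kcal/mol in electronic energy, 21.4 kcal/mol with zero-point energy; the correction is +1.5 kcal/mol. +1.5 kcal/mol is the median correction over 180 of the class's steps, and +1.3 kcal/mol to +1.7 kcal/mol holds four in five of them; the step told here lies inside that range. A margin of 0.2 kcal/mol around the electronic barrier plus 1.5 kcal/mol took in at least four in five of these steps: keep it for a further step. On this step the rule predicts 21.4 kcal/mol, the calculation finds 21.4 kcal/mol, 0.0 kcal/mol away, inside the margin.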